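Let us put the two molecules on the board and read them as drawn: `Clc1ccc([N:8]=[N+:1]=[N-:9])cc1` and `CC(C)[C:2]#[C:3]C`. In the first we have a chain of three nitrogens. N8 carries the chloroaryl ring, N1 stands in the middle with a formal positive charge, and N9 at the open end carries a formal negative charge and no group at all. In the second we have a triple bond between two carbons. C2 bears the isopropyl group and C3 bears a methyl group. Those are the only groups on the reacting atoms, and we want to see how they come to sit next to each other.

Both ends of the chain must find a carbon, and there are two ways to pair them. We call the first way path 1: `Clc1ccc([N:8]=[N+:1]=[N-:9])cc1.CC(C)[C:2]#[C:3]C>>CC(C)[c:2]1[n:9][n:1][n:8](-c2ccc(Cl)cc2)[c:3]1C`. Here N8-C3 forms and N9-C2 forms, and we arrive at `Cc1c(C(C)C)nnn1-c1ccc(Cl)cc1`. We call the second way path 2: `Clc1ccc([N:8]=[N+:1]=[N-:9])cc1.CC(C)[C:2]#[C:3]C>>CC(C)[c:2]1[n:8](-c2ccc(Cl)cc2)[n:1][n:9][c:3]1C`. Here N8-C2 forms and N9-C3 forms, and we arrive at `C[c:3]1[n:9][n:1][n:8](-c2ccc(Cl)cc2)[c:2]1C(C)C`. Each product has a five-membered ring of three nitrogens and two carbons, and each holds every atom of the two starting molecules. N8-N1, N1-N9 and C2-C3 all stay in the ring on either path, and C2-C3 starts out as a triple bond. What differs is the neighbour of the aryl ring. On path 1 the chloroaryl ring on N8 ends up beside the methyl group on C3. On path 2 it ends up beside the isopropyl group on C2.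

Before any number, we can ask what one would expect from the drawings alone. The forecaster reasoned that two alkyl groups would polarise the alkyne only weakly. The forecaster judged that the two paths would then be told apart by the contact between neighbours in the forming ring. On path 2 the aryl ring should have to approach the carbon that bears the isopropyl group. That approach should raise the energy of the transition state, though the forecaster judged that the penalty would be real and not large. The forecaster expected that path 1 would have the lower barrier.

Unless something else is named, barriers are counted from the separated molecules and given in electronic energy, in the gas phase, at ωB97M-V/def2-TZVP//B3LYP-D3(BJ)/def2-SVP. For the two barriers in the calculation, the blind forecast that path 1 would have the lower barrier does not hold: the barrier in electronic energy above the separated molecules at ωB97M-V/def2-TZVP//B3LYP-D3(BJ)/def2-SVP in the gas phase on path 2, 19.9 kcal/mol, and that on path 1, 20.1 kcal/mol, are about the same.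

With both heights on the board, let us walk each path to its saddle point and look at the two new bonds. At each transition state the reacting atoms form a ring of five. We take path 1 to begin with, where N8 reaches for C3 and N9 reaches for C2. In the optimised structure, N9-C2 at the transition state of path 1, 2.09 Å, is shorter than N8-C3, 2.32 Å. Now the same question for path 2, with N8 reaching for C2 and N9 reaching for C3. N9-C3 at the transition state of path 2, 2.10 Å, is shorter than N8-C2, 2.30 Å.

How far have these bonds come? To speak of progress we need a yardstick: bond orders are Wiberg bond orders in the IAO basis, at B3LYP-D3(BJ)/def2-SVP. Looking at where each saddle point stands along its path, the transition state is early in both paths. Comparing the two structures, the two paths are about the same in the mean share of their change in bond order that the two forming bonds have made and the synchronicity, all at the transition state.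

Back to the energies, then, and the distance between the two saddle points. In the calculation, the barrier in electronic energy above the separated molecules at ωB97M-V/def2-TZVP//B3LYP-D3(BJ)/def2-SVP in the gas phase of path 1 and that of path 2 lie 0.2 kcal/mol apart, which counts as about the same. Path 2 and path 1 lie too close to name a winner. We can read the same pair of saddle points once more: the barrier in electronic energy above the separated molecules at B3LYP-D3(BJ)/def2-SVP in the gas phase on path 2, 14.0 kcal/mol, and that on path 1, 14.1 kcal/mol, are about the same.

That leaves the other end of each path, the two products we drew at the start. For these finished rings, the reaction energy in electronic energy between the separate, relaxed molecules of the two sides at ωB97M-V/def2-TZVP//B3LYP-D3(BJ)/def2-SVP in the gas phase on path 1, -70.3 kcal/mol, is lower than that on path 2, -69.2 kcal/mol.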